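The reactant `[CH2:2]=[N:7][CH:6](C)[CH2:3]C` is an imine whose nitrogen N7 is doubly bonded to a terminal methylene carbon, C2, and singly bonded to a secondary carbon, C6. C6 carries a methyl group, one hydrogen and an ethyl group, and C3 is the methylene carbon of that ethyl group. H2 is one of the two hydrogens on C2. With labels the step is written `C[CH2:3][CH:6](C)[N:7]=[CH2:2]>>C[CH:6]=[N+:7]=[CH-:2].C[CH3:3]`. As drawn, C2-H2 breaks, C6-C3 breaks, and C3-H2 forms. The ethyl group leaves with H2 as ethane, `C[CH3:3]`, and the remaining fragment `[CH-:2]=[N+:7]=[CH:6]C` is drawn with a formal negative charge on C2 and a formal positive charge on N7. The reacting atoms H2, C2, N7, C6 and C3 make up a ring of five atoms at the transition state.

From the structures alone, a forecaster reasoned that a five-membered arrangement could not align the breaking and forming bonds well. It reasoned that the charge-separated product would be high in energy, and it therefore expected a late transition state. The forecaster thought that the ethyl carbon would have to swing toward H2 ahead of any hydrogen transfer, so that C6-C3 should change before C3-H2. The forecaster pictured a path in two stages through one transition state, with the carbon-carbon stretch expected to come in the opening stage and the hydrogen jump in the closing one. The forecaster argued that poor geometry, a costly product and an unsubstituted C2 should make the barrier a very high one.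

Following the path requires conventions. For energies, the level is B3LYP-D3(BJ)/def2-SVP in the gas phase and the energies are given in electronic energy, unless something else is named; a barrier is counted from the minimum at the reactant end of the path. For the electronic descriptors, charges are IAO charges and bond orders are Wiberg bond orders in the IAO basis.

The place to look at the reactant end of the path is the contact between C3 and H2, set against the two bonds that are to be given up. The calculation gives the following state there: 1% into the stretch of the path in which the bonds change, the electronic energy at B3LYP-D3(BJ)/def2-SVP in the gas phase stands at 35.4 kcal/mol above the minimum at the reactant end of the path; C3-H2 is 2.14 Å long (bond order 0.02), C2-H2 is 1.10 Å long (0.92), C6-C3 is 2.05 Å long (0.86).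

The next question is where the top of the path stands. According to the calculation, the transition state lies at 58% of the stretch of the path in which the bonds change. On the position of the transition state, the blind forecast that the transition state would be late does not hold: judged by how far the bond changes have come, the transition state is central. For the hydrogen itself, held between its two carbons, at the transition state, C3-H2 and C2-H2 are about equally far along.

How high is this top? The calculation gives a barrier of 78.9 kcal/mol in electronic energy above the minimum at the reactant end of the path at B3LYP-D3(BJ)/def2-SVP in the gas phase. Single-point energies on the same geometries give a barrier of 86.3 kcal/mol in electronic energy above the minimum at the reactant end of the path at ωB97M-V/def2-TZVP//B3LYP-D3(BJ)/def2-SVP in the gas phase. On the height, the blind forecast of 68.0 kcal/mol for the barrier in electronic energy above the minimum at the reactant end of the path at B3LYP-D3(BJ)/def2-SVP in the gas phase came out 10.9 kcal/mol too low.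

Beyond the top, the thing to examine is where H2 now resides and what remains between C6 and C3. Here the calculation gives this state: 76% into the stretch of the path in which the bonds change, the electronic energy at B3LYP-D3(BJ)/def2-SVP in the gas phase stands at 68.0 kcal/mol above the minimum at the reactant end of the path; C3-H2 is 1.11 Å long (bond order 0.82), C2-H2 is 1.71 Å long (0.14), C6-C3 is 2.55 Å long (0.09).

Two questions about the course of the path remain. On the sequence of the carbon-carbon cleavage and the new bond to hydrogen, the blind forecast that C6-C3 would change before C3-H2 along the path has the numbers leaning for it: they put C6-C3 ahead, though not by enough on every measure for a firm call. On the shape of the path, the forecast that the path would run in two stages does not hold: the path has a single stage.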